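Here is the reaction as drawn: `O=[c:1]1[o:3][n:8][c:6]([CH2:5]CC2CCC2)[o:9]1>>O=[C:1]=[O:3].C1CC(C[CH2:5][N:8]=[C:6]=[O:9])C1`. What sits on the reacting atoms? Take the ring of `O=[c:1]1[o:3][n:8][c:6]([CH2:5]CC2CCC2)[o:9]1`, which has five atoms: C1, O3, N8, C6 and O9. C1 carries a carbonyl oxygen and is bonded to both ring oxygens, O3 and O9, so this one carbon has three oxygens on it. O3 is joined to N8 by a single bond, and N8 is joined to C6 by a double bond. C6 closes the ring through O9 and carries the side chain. The side chain consists of the methylene carbon C5, a further methylene group and a ring of four carbons. C5 and N8 are thus both neighbours of C6.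

Which bonds have to change? Compare the two sides. One product is carbon dioxide, `O=[C:1]=[O:3]`, and it holds C1, O3 and the carbonyl oxygen. So C1 has to leave the ring with O3: C1-O9 breaks, N8-O3 breaks, and O3-C1 rises to a double bond. What remains? The other product, `[O:9]=[C:6]=[N:8][CH2:5]CC1CCC1`, is an isocyanate, and N8, C6 and O9 now stand in a row joined by two double bonds. C6-O9 rises to a double bond. Now look at the side chain. In `O=[c:1]1[o:3][n:8][c:6]([CH2:5]CC2CCC2)[o:9]1` C5 is bonded to C6, and in `[O:9]=[C:6]=[N:8][CH2:5]CC1CCC1` C5 is bonded to N8. So C5-C6 breaks and C5-N8 forms: the chain passes from a ring carbon to its neighbouring nitrogen. Counted over the whole step, one bond forms and three break. The further methylene group and the ring of four carbons come through as drawn, with no bond of theirs changing.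

How high is the barrier to all of this? Each number in a solvent rests on single points at the gas-phase geometries, in electronic energy at B3LYP-D3(BJ)/def2-SVP, and is set against the gas phase; the barrier is counted from the minimum at the reactant end of the path; up to 0.5 kcal/mol counts as about the same. For this step the calculation finds a barrier of 38.5 kcal/mol in the gas phase. In acetonitrile the conductor-like model raises the barrier by 1.0 kcal/mol and SMD raises it by 1.0 kcal/mol. In toluene the conductor-like model raises the barrier by 0.5 kcal/mol and SMD raises it by 0.6 kcal/mol: the first counts as about the same as in the gas phase. In the conductor-like model the barrier comes out about the same in acetonitrile and in toluene: 0.5 kcal/mol apart. By charge is meant the IAO charge. The labelled atoms are, as drawn, the ring atoms C1, O3, N8, C6 and O9 and the methylene carbon C5, and at them C5-N8 forms, C5-C6, N8-O3 and C1-O9 break, and C6-O9 and O3-C1 rise to double bonds. Signs aside, the labelled atoms bear 0.34 e more charge at the transition state than at the reactant end of the path. In every 100 steps computed alike whose labelled atoms bear over 0.10 e more charge, signs aside, at the transition state, acetonitrile in the conductor-like model lowers the barrier in 64, raises it in 16 and leaves it about the same in 20: this step belongs to the 16 with the higher barrier; in SMD acetonitrile raises this step's barrier.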